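What happens to these two molecules as they react, and how high is the climb on the way?

Let us take it slowly, and begin at the reactant end of the path, with the two molecules as drawn: `CO[Si:1]C.C1CC1[SiH3:7]>>CO[Si@H:1](C)[SiH2:7]C1CC1`. As drawn, from left to right, this step is an insertion of a silylene into the Si-H bond of a hydrosilane. The silylene in this step bears a group bonded through oxygen on its silicon.

Read the left side atom by atom. Si1 holds two bonds, one to the oxygen of a methoxy group and one to the carbon of a methyl group. The partner has Si7 at its centre, with four bonds: one to a carbon of a three-membered carbon ring and three to hydrogen atoms, and H7 is one of those three.

Now read the right side. Si1 holds four bonds there: the oxygen and the methyl carbon that it had on the left, then Si7 and the former H7. Si7 still holds four bonds, to the ring carbon, to its two remaining hydrogen atoms and to Si1. The ring, the methoxy group and the methyl group stay as they were drawn. So three bonds are at stake in this step. Si1-Si7 forms, Si1-H7 forms, and Si7-H7 breaks. H7 therefore changes hands between the two silicon atoms, and Si1 goes from two bonds to four.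

Two conventions belong here, ahead of any number. Unless something else is named, an energy here is an electronic energy at B3LYP-D3(BJ)/def2-SVP in the gas phase and a barrier is counted from the complex of the two partners. For the bonds, bond orders are Wiberg bond orders in the IAO basis and charges are IAO charges.

Look in the calculation at Si1-Si7, Si1-H7 and Si7-H7: once 26% of the stretch of the path in which the bonds change lies behind, the electronic energy at B3LYP-D3(BJ)/def2-SVP in the gas phase has come to 4.1 kcal/mol above the complex of the two partners; Si1-Si7 measures 2.92 Å (bond order 0.17), Si1-H7 measures 2.15 Å (0.14), Si7-H7 measures 1.51 Å (0.80).

Where does the transition state lie? The transition state lies at 68% of the stretch of the path in which the bonds change.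

How high does that transition state stand? The calculation puts the climb at a barrier of 14.3 kcal/mol above the complex of the two partners, in electronic energy at B3LYP-D3(BJ)/def2-SVP in the gas phase. Beside it stands a barrier of 13.4 kcal/mol above the complex of the two partners, in electronic energy at ωB97M-V/def2-TZVP//B3LYP-D3(BJ)/def2-SVP in the gas phase.

How much of the change in bond order has been made at that transition state? The three forming and breaking bonds have made 57% of their change in bond order at the transition state, on average: by that measure (under 40% early, over 60% late) it is central; where it lies on the way, in per cent of the stretch, is another measure. The path has a single stage.

Then take Si1-Si7, Si1-H7 and Si7-H7 again: once 75% of the stretch of the path in which the bonds change lies behind, the electronic energy at B3LYP-D3(BJ)/def2-SVP in the gas phase has come to 13.2 kcal/mol above the complex of the two partners; Si1-Si7 measures 2.39 Å (bond order 0.73), Si1-H7 measures 1.69 Å (0.61), Si7-H7 measures 1.81 Å (0.29). The point at 75% of that stretch is not the path's end: its energy stands 48.2 kcal/mol above the minimum at the product end of the path. The calculation gives a -35.0 kcal/mol reaction energy between the minima at the two ends of the path, in electronic energy at B3LYP-D3(BJ)/def2-SVP in the gas phase.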